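What sits on the reacting atoms here? You can read it straight off the drawing: `[cH:6]1[cH:5][cH:7][n:8][n:2][cH:10]1.CC[C:3](C(=O)OC)=[CH2:4]>>CC[C@@:3]1(C(=O)OC)[C@@H:10]2[CH:6]=[CH:5][C@@H:7]([N:8]=[N:2]2)[CH2:4]1`. As drawn, from left to right, this step is a Diels-Alder reaction of an azine with an alkene. Start with the azine, `[cH:6]1[cH:5][cH:7][n:8][n:2][cH:10]1`, a six-membered ring with two adjacent nitrogens, N8 and N2. C7 stands next to N8 and C10 stands next to N2, and each of these two carbons carries one hydrogen. Between them on the other side of the ring lie C5 and C6, again with one hydrogen each. Now the alkene, `CC[C:3](C(=O)OC)=[CH2:4]`. What does C3 carry? An ethyl group and a methyl ester group, and its double bond runs to C4, a methylene end with two hydrogens. On the right stands one molecule, `CC[C@@:3]1(C(=O)OC)[C@@H:10]2[CH:6]=[CH:5][C@@H:7]([N:8]=[N:2]2)[CH2:4]1`, a bicyclic structure: C7 and C10 are its bridgeheads, joined by three bridges of two atoms each, namely C5 and C6, N8 and N2, C4 and C3. Which bonds are new? Two bonds form, C7-C4 and C10-C3. Which are gone? No bond breaks. C4-C3 drops to a single bond. C7-N8, N2-C10, C5-C7 and C6-C10 each drop to a single bond. N8-N2 rises to a double bond, and C6-C5 rises to a double bond. Both levels are run on one set of geometries, from B3LYP-D3(BJ)/def2-SVP; the comparison is of electronic energies in the gas phase; by reaction energy is meant the difference between the separate, relaxed molecules of the two sides. This step's reaction energy reads -7.1 kcal/mol at B3LYP-D3(BJ)/def2-SVP and -1.0 kcal/mol at B3LYP-D3(BJ)/def2-TZVP, a shift of +6.1 kcal/mol. Over 586 counted steps of this class, the shift has its median at +6.0 kcal/mol; +5.1 kcal/mol to +7.5 kcal/mol holds eight of ten; this step is among those counted and lies inside that span. For a further step in this class, add 6.0 kcal/mol to the value at B3LYP-D3(BJ)/def2-SVP, and the result estimates that step's reaction energy at B3LYP-D3(BJ)/def2-TZVP, give or take 1.5 kcal/mol (how far that span reaches from its median); the margin tells how well the one level can stand in for the other in this class, not how accurate either is. Worked on this step, -7.1 kcal/mol plus 6.0 kcal/mol makes -1.1 kcal/mol; the calculation at B3LYP-D3(BJ)/def2-TZVP has -1.0 kcal/mol; the difference, 0.1 kcal/mol, is inside the margin. On the same geometries the more reliable ωB97M-V/def2-TZVP gives this step a reaction energy of -12.1 kcal/mol.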